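`C=C([C:1](N)=[C:5]=[CH2:4])[NH:6]C`

An amino group on C1 and a methyl group on N6 sit at the reacting atoms of `C=C([C:1](N)=[C:5]=[CH2:4])[NH:6]C>>C=C1[C-:1](N)[C:5](=[CH2:4])[NH+:6]1C`. The bonds that change in this step: a carbon-nitrogen bond forms and a carbon-carbon double bond becomes a single bond; the members of its class, steps that start from one molecule, drawn from a public data set and recomputed here, share this pattern. Of a structure only the changing bonds, and which of them have an atom in common, decide on membership; 10 non-hydrogen atoms is the largest member's size. The reactant is an open-chain allene with no ring and no formal charge as drawn. C1, C5 and C4 are its three cumulated carbons, with C5 in the middle and C4 as a terminal methylene end. Besides the primary amino group, C1 carries an unlabelled carbon that bears a methylene group of its own. That unlabelled carbon is also bonded to N6, a secondary amine nitrogen with one hydrogen and the methyl group. N6 stands two bonds from C1 and three bonds from C5. In the step, the new bond N6-C5 forms between this nitrogen and the middle carbon of the allene, and C1-C5 drops to a single bond. New in the product is a four-membered ring made up of the unlabelled carbon, C1, C5 and N6. N6 now bears a formal positive charge, C1 bears a formal negative charge next to its amino group, and C5, as a ring atom, bears C4 as an exocyclic methylene end. Geometries from B3LYP-D3(BJ)/def2-SVP; on them electronic energies in the gas phase, barriers from the minimum at the reactant end of the path. This step's barrier is 38.0 kcal/mol at B3LYP-D3(BJ)/def2-SVP and 39.4 kcal/mol at ωB97M-V/def2-TZVP: it moves by +1.4 kcal/mol. In its class, 96 steps computed alike, the same change comes to -0.5 kcal/mol in the median and to between -3.4 kcal/mol and +2.8 kcal/mol in eight of ten: this step lies inside that span. In the median the class hardly moves, by -0.5 kcal/mol: what matters is the allowance; the barrier at ωB97M-V/def2-TZVP of a next step computed alike is estimated by its barrier at B3LYP-D3(BJ)/def2-SVP with the class's median added, give or take 3.3 kcal/mol: in the class itself that held for eight of ten or more of the steps. If nothing is added, this step's barrier at B3LYP-D3(BJ)/def2-SVP is 1.4 kcal/mol off the one at ωB97M-V/def2-TZVP; once the median is added the distance is 1.9 kcal/mol (the sum: 37.5 kcal/mol): within the allowance; here the barrier at B3LYP-D3(BJ)/def2-SVP taken as it is lies nearer than the sum. This step belongs to the 96 steps counted.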